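The two molecules are `O=[N+]([O-])c1ccc([C:5]#[N+:7][CH2-:3])cc1` and `O=C[CH:1]=[CH2:8]`. In the nitrile ylide, C5 carries a para-nitrophenyl ring and is bonded to N7, the atom with the formal positive charge. At the other end stands C3, a bare methylene end with the formal negative charge. In acrolein, C1 carries the formyl group and C8 is an unsubstituted methylene end, and the double bond C1-C8 joins them. Each molecule therefore offers one substituted and one unsubstituted reacting carbon.

Two bonds form in either case, and the pairing is what differs. The substituted carbon at substituted carbon path joins the aryl-bearing C5 to the formyl-bearing C1 and joins C3 to C8: `O=[N+]([O-])c1ccc([C:5]#[N+:7][CH2-:3])cc1.O=C[CH:1]=[CH2:8]>>O=C[C@@H:1]1[C:5](c2ccc([N+](=O)[O-])cc2)=[N:7][CH2:3][CH2:8]1`. The substituted carbon at unsubstituted carbon path joins C5 to C8 and C3 to C1: `O=[N+]([O-])c1ccc([C:5]#[N+:7][CH2-:3])cc1.O=C[CH:1]=[CH2:8]>>O=C[C@@H:1]1[CH2:3][N:7]=[C:5](c2ccc([N+](=O)[O-])cc2)[CH2:8]1`. On both paths C1-C8 drops to a single bond and C5-N7 drops from a triple to a double bond. The products `O=C[C@H:1]1[CH2:8][CH2:3][N:7]=[C:5]1c1ccc([N+](=O)[O-])cc1` and `O=C[C@@H:1]1[CH2:3][N:7]=[C:5](c2ccc([N+](=O)[O-])cc2)[CH2:8]1` are five-membered rings with one nitrogen. In the former the ring carbons bearing the formyl group and the aryl ring are neighbours, and in the latter C8 stands between them.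

What can be reasoned from these structures alone? The forecaster reasoned that the ylide would be the electron-rich partner and acrolein the electron-poor one. It reasoned that the formyl group on C1 would leave C8 as the most electrophilic carbon of the alkene. The forecaster thought that C5 would hold the highest-lying occupied density of the ylide and would be its most nucleophilic carbon. It reasoned that pairing C5 with C8 would give the better orbital match. The forecaster argued that the rival pairing would force the aryl-bearing and formyl-bearing carbons to bond directly and would leave the two groups eclipsed. The forecaster expected that the substituted carbon at unsubstituted carbon path would have the lower barrier, and it guessed a definite figure for the gap.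

Unless the sentence names something else, read every energy as electronic energy at ωB97M-V/def2-TZVP on geometries from B3LYP-D3(BJ)/def2-SVP in the gas phase and every barrier as measured from the separated molecules. The blind forecast that the substituted carbon at unsubstituted carbon path would have the lower barrier does not hold: the barrier in electronic energy above the separated molecules at ωB97M-V/def2-TZVP//B3LYP-D3(BJ)/def2-SVP in the gas phase on the substituted carbon at unsubstituted carbon path, 0.1 kcal/mol, is higher than that on the substituted carbon at substituted carbon path, -1.1 kcal/mol. On the distance between the two barriers, the blind forecast of 3.0 kcal/mol for the gap by which the substituted carbon at unsubstituted carbon path would lie below the other, both barriers taken in electronic energy above the separated molecules at ωB97M-V/def2-TZVP//B3LYP-D3(BJ)/def2-SVP in the gas phase, came out 4.2 kcal/mol too large.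

Next come the two transition states themselves. Both have the s-trans shape, with the oxygen of the carbonyl group on C1 on the side of its bond to C1 away from the double bond C1-C8. Bond orders are Wiberg bond orders in the IAO basis, at B3LYP-D3(BJ)/def2-SVP. Each transition state can be read through its two forming bonds. Here C5-C1 stands at 14% of its change in bond order at the transition state of the substituted carbon at substituted carbon path, and C3-C8 stands at 23% of its change in bond order. For the rival pairing, C5-C8 stands at 23% of its change in bond order at the transition state of the substituted carbon at unsubstituted carbon path, and C3-C1 stands at 13% of its change in bond order. Setting the two structures side by side, the transition state is early in both paths, and the two paths are about the same in the mean share of their change in bond order that the two forming bonds have made and the synchronicity, all at the transition state.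

That leaves the comparison of the two barriers in the calculation. The substituted carbon at substituted carbon path is favoured over the substituted carbon at unsubstituted carbon path, of the paths computed, and the barrier in electronic energy above the separated molecules at ωB97M-V/def2-TZVP//B3LYP-D3(BJ)/def2-SVP in the gas phase of the substituted carbon at unsubstituted carbon path lies 1.2 kcal/mol above that of the substituted carbon at substituted carbon path. For the overall reaction, the reaction energy in electronic energy between the separate, relaxed molecules of the two sides at ωB97M-V/def2-TZVP//B3LYP-D3(BJ)/def2-SVP in the gas phase on the substituted carbon at unsubstituted carbon path, -78.1 kcal/mol, is lower than that on the substituted carbon at substituted carbon path, -76.5 kcal/mol. The barrier in electronic energy above the separated molecules at B3LYP-D3(BJ)/def2-SVP in the gas phase on the substituted carbon at unsubstituted carbon path, -2.8 kcal/mol, is higher than that on the substituted carbon at substituted carbon path, -4.8 kcal/mol.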